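In the diazo compound `COC(=O)[C:7](C)=[N+:8]=[N-:2]`, C7 carries a methyl group and a methyl ester group and is double-bonded to N8, which is double-bonded to the terminal N2; N8 has a formal positive charge and N2 a formal negative one. In the thioketone `CC[C:3](C)=[S:9]`, C3 carries a methyl group and an ethyl group and is double-bonded to S9. The step as drawn is `COC(=O)[C:7](C)=[N+:8]=[N-:2].CC[C:3](C)=[S:9]>>CC[C@@:3]1(C)[N:2]=[N:8][C@@:7](C)(C(=O)OC)[S:9]1`. As drawn, from left to right, this step is a 1,3-dipolar cycloaddition of a diazo compound to a thiocarbonyl group. The product `CC[C@@:3]1(C)[N:2]=[N:8][C@@:7](C)(C(=O)OC)[S:9]1` is one neutral molecule built on a five-membered ring of one sulfur, two nitrogen and two carbon atoms. Two bonds form. C7-S9 is a new bond, joining the carbon of the diazo group to the sulfur. N2-C3 is a new bond, joining the terminal nitrogen to the carbon of the thiocarbonyl group. C7-N8 drops to a single bond. S9-C3 drops to a single bond. No bond is lost as drawn. In the ring, N2 and N8 are joined by a double bond and bear no formal charge. C7 holds the methyl group, the ester group, N8 and S9; C3 holds the methyl group, the ethyl group, N2 and S9. The drawing gives each of these two carbons a defined configuration. Reaction energies are differences between the separate, relaxed molecules of the two sides; the geometries come from B3LYP-D3(BJ)/def2-SVP and stay the same at both levels; electronic energies in the gas phase are used throughout. From B3LYP-D3(BJ)/def2-SVP to ωB97M-V/def2-TZVP this step's reaction energy goes from -24.4 kcal/mol to -30.0 kcal/mol; the shift is -5.6 kcal/mol. Over 75 counted steps of this class, the median shift is -5.2 kcal/mol and eight of ten fall between -6.2 kcal/mol and -4.2 kcal/mol; not among those counted, this step lies inside that span. With a further step of this class in hand, the estimate of the reaction energy at ωB97M-V/def2-TZVP is the value at B3LYP-D3(BJ)/def2-SVP less 5.2 kcal/mol, give or take 1.0 kcal/mol, as far as that span reaches from the median; such a margin covers the move from one level to the other and says nothing of the error left at the second. On this step: -24.4 kcal/mol less 5.2 kcal/mol gives -29.6 kcal/mol, against -30.0 kcal/mol at ωB97M-V/def2-TZVP, 0.4 kcal/mol away, inside the margin; if the 5.2 kcal/mol is left out, the gap comes to 5.6 kcal/mol.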